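In `Cl[C:6]1=[CH:7]C[CH:3]=[CH:4]1.C1CC[C:2](=[S:5])CC1>>Cl[C:6]1=[CH:4][C@H:3]2C[C@@H:7]1[S:5][C:2]21CCCCC1`, chlorine sits on C6, which is bonded directly to the reacting atom C7, and the other reacting diene carbon, C3, bears hydrogen, as does its neighbour C4. The step drawn here, read from left to right, is a hetero-Diels-Alder reaction of a diene with a thiocarbonyl compound. The diene `Cl[C:6]1=[CH:7]C[CH:3]=[CH:4]1` is a five-membered carbocycle with double bonds C6-C7 and C3-C4, and a methylene group links C3 and C7 to close the ring. The thiocarbonyl compound `[S:5]=[C:2]1CCCCC1` is a six-membered carbocycle whose ring atom C2 carries the sulfur atom S5 by a double bond, with a methylene group on either side of C2. Two bonds form: C3-C2 joins a diene terminus to the thiocarbonyl carbon, and C7-S5 joins the other terminus to sulfur. C2-S5 drops to a single bond, as do C3-C4 and C6-C7, while C4-C6 rises to a double bond. The product `Cl[C:6]1=[CH:4][C@H:3]2C[C@@H:7]1[S:5][C:2]21CCCCC1` contains a new six-membered ring of C2, C3, C4, C6, C7 and S5, bridged across C3 and C7 by the methylene group, and C2 is now a spiro centre shared with the cyclohexane ring. Geometries from B3LYP-D3(BJ)/def2-SVP; on them electronic energies in the gas phase, barriers from the separated molecules. This step's barrier is 3.9 kcal/mol at B3LYP-D3(BJ)/def2-SVP and 9.6 kcal/mol at ωB97M-V/def2-TZVP: it moves by +5.7 kcal/mol. The median move among 148 steps of its class computed alike is +6.1 kcal/mol; eight of ten moves range from +3.9 kcal/mol to +7.2 kcal/mol: this step lies inside that span. On a next step computed alike the B3LYP-D3(BJ)/def2-SVP barrier and the class's median together estimate the barrier that ωB97M-V/def2-TZVP would give, allowance 2.2 kcal/mol: the sum lay that near in eight of ten or more of the steps counted. With no median added, this step's two barriers, 3.9 kcal/mol and 9.6 kcal/mol, are 5.7 kcal/mol apart; the sum with the median is 10.0 kcal/mol, 0.4 kcal/mol the distance left: within the allowance. This step is one of the 148 steps counted.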